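Which bonds have to be made and which broken in `C[Si](C)(C)[N:1]=[N+:7]=[N-:3].C[C:9]1=[CH:2]C1>>C[Si](C)(C)[N:1]1[N:7]=[N:3][C@@:9]2(C)C[C@@H:2]12`? As drawn, from left to right, this step is a 1,3-dipolar cycloaddition of an azide to an alkene. You have two bonds to make, N1-C2 and N3-C9. N1-N7 drops to a single bond, C2-C9 drops to a single bond, and that is all the breaking there is. N7-N3 is drawn double on both sides.

Now, what are the two molecules? The first is trimethylsilyl azide, a chain of three nitrogens. N1 carries the silicon with its three methyl groups, N7 in the middle carries the formal plus charge, and N3 at the open end carries the formal minus charge. The second is methylcyclopropene, a three-membered carbon ring with its double bond between C9 and C2.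

What sits on those two carbons? C9 carries the methyl group, C2 carries one hydrogen, and the third ring atom is a methylene carbon joined to both.

So which nitrogen goes to which carbon? As drawn, the silicon-bearing end N1 bonds to the hydrogen-bearing carbon C2, and the open end N3 bonds to the methyl-bearing carbon C9.

What do the reacting atoms form at the saddle point? N1, N7, N3, C9 and C2 form a ring of five atoms.

And what is new in the product? You now have a ring of nitrogen and carbon fused to the three-membered ring along C2-C9, and the formal charges of the azide are gone. N1 bears silicon, N7 and C2, while C9 bears N3 beside its methyl group.

Both barriers are electronic energies in the gas phase, counted from the separated molecules, on geometries from B3LYP-D3(BJ)/def2-SVP. From B3LYP-D3(BJ)/def2-SVP to ωB97M-V/def2-TZVP this step's barrier goes from 12.4 kcal/mol to 17.6 kcal/mol: by +5.2 kcal/mol. Among the 443 steps of its class computed alike the median move is +6.3 kcal/mol; between +5.4 kcal/mol and +7.2 kcal/mol lie eight of ten: this step lies under the lower end of that span. For a next step of this class computed alike: add the class's median to the barrier at B3LYP-D3(BJ)/def2-SVP and allow for 0.9 kcal/mol: so near the sum came to the barrier at ωB97M-V/def2-TZVP in eight of ten or more of these steps. Tried on this step: 18.7 kcal/mol expected, 17.6 kcal/mol found at ωB97M-V/def2-TZVP: off by 1.1 kcal/mol, outside the allowance.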